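I start with what is drawn: `CC(C)(C)O[C:8]([CH2:6][CH2:4][CH:5]=[CH2:2])=[CH2:3]`. C8 carries the tert-butoxy group through its oxygen. C8 is also double-bonded to the methylene C3 and single-bonded to the methylene C6. C6 is joined to C4, a second methylene. C4 is joined to C5, and C5 is double-bonded to the terminal methylene C2. That gives me two alkene ends and a saturated link between them.

Now the product: `CC(C)(C)O[C:8](=[CH2:6])[CH2:3][CH2:2][CH:5]=[CH2:4]`. I go through the bonds one at a time. C2-C3 forms. C4-C6 breaks. C5-C4 rises to a double bond. C6-C8 rises to a double bond. C2-C5 drops to a single bond. C8-C3 drops to a single bond. Without labels the product reads `C=CCCC(=C)OC(C)(C)C`, the same string as the reactant. The tert-butoxy group stays on C8 throughout.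

At the saddle point the reacting atoms form a ring of six atoms, and its shape is a chair. The geometries were optimised at B3LYP-D3(BJ)/def2-SVP. All further levels are single points on those geometries.

What is open? How high is the barrier at the geometry's own level? What does each further level give for it? How far does each number stand from the first?

I fix the convention before any energy: barriers are counted from the reactant at its lowest located minimum; unless something else is named they are given in electronic energy, in the gas phase, at B3LYP-D3(BJ)/def2-SVP.

For the whole series, on the geometries optimised at B3LYP-D3(BJ)/def2-SVP, the saddle point's and those of the minima on both sides, the barrier in electronic energy above the reactant at its lowest located minimum in the gas phase comes to 35.3 kcal/mol at B3LYP-D3(BJ)/def2-SVP, 36.0 kcal/mol at B3LYP/6-31G(d), 36.9 kcal/mol at B3LYP/def2-SVP, 34.5 kcal/mol at B3LYP-D3(BJ)/6-31G(d), 38.0 kcal/mol at M06-2X/def2-TZVP and 40.1 kcal/mol at ωB97X-D/def2-SVP.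

Next I take the reaction energy at the geometry's own level, where the two sides come out with a 0.4 kcal/mol reaction energy in electronic energy between the separate, relaxed molecules of the two sides at B3LYP-D3(BJ)/def2-SVP in the gas phase.

Now the shifts, level by level. With the dispersion-free partner in the second basis set, in electronic energy in the gas phase, the change from B3LYP-D3(BJ)/def2-SVP to B3LYP/6-31G(d)//B3LYP-D3(BJ)/def2-SVP moves the barrier, counted from the reactant at its lowest located minimum, by 0.7 kcal/mol, which counts as about the same. Next, in electronic energy in the gas phase, the change from B3LYP-D3(BJ)/def2-SVP to B3LYP/def2-SVP//B3LYP-D3(BJ)/def2-SVP raises the barrier, counted from the reactant at its lowest located minimum, by 1.6 kcal/mol. Then, in electronic energy in the gas phase, the change from B3LYP-D3(BJ)/def2-SVP to B3LYP-D3(BJ)/6-31G(d)//B3LYP-D3(BJ)/def2-SVP moves the barrier, counted from the reactant at its lowest located minimum, by 0.8 kcal/mol, which counts as about the same. After that, in electronic energy in the gas phase, the change from B3LYP-D3(BJ)/def2-SVP to M06-2X/def2-TZVP//B3LYP-D3(BJ)/def2-SVP raises the barrier, counted from the reactant at its lowest located minimum, by 2.7 kcal/mol. Finally, in electronic energy in the gas phase, the change from B3LYP-D3(BJ)/def2-SVP to ωB97X-D/def2-SVP//B3LYP-D3(BJ)/def2-SVP raises the barrier, counted from the reactant at its lowest located minimum, by 4.8 kcal/mol.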